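In `COC(=O)[CH:9]=[N+:1]=[N-:8].CS[CH:2]=[CH2:7]>>COC(=O)[C@@H:9]1[N:1]=[N:8][CH2:7][C@H:2]1SC`, the bonds to be made are C9-C2 and N8-C7, while C9-N1 and C2-C7 each drop to a single bond. The step drawn here, read from left to right, is a 1,3-dipolar cycloaddition of a diazo compound to an alkene. The diazo partner, methyl diazoacetate, contains a chain of three atoms, C9, N1 and N8. The central nitrogen N1 carries a formal positive charge and the terminal nitrogen N8 a formal negative charge. C9, the carbon end of this chain, bears one hydrogen and the methyl ester group, whose carbonyl carbon is attached directly to C9. The alkene partner, methyl vinyl sulfide, has its double bond between C2 and C7. C2 bears one hydrogen and a sulfur atom that carries a methyl group. C7 is an unsubstituted methylene end with two hydrogens. The new bond C9-C2 joins the carbon end of the diazo chain to the sulfur-bearing alkene carbon. The new bond N8-C7 joins the terminal nitrogen to the methylene end. N1-N8 is drawn double in both the diazo compound and the product. The product is a neutral ring of five atoms, with no formal charge left on N1 or N8 and with the nitrogen-nitrogen double bond as part of the ring. The ester group stays on C9 and the methylthio group stays on C2, and both of these ring carbons are drawn as stereocentres, each with one hydrogen. Barriers from the separated molecules, in electronic energy, in the gas phase, on geometries optimised at B3LYP-D3(BJ)/def2-SVP. The barrier of this step: 20.9 kcal/mol at M06-2X/def2-TZVP; 19.3 kcal/mol at ωB97M-V/def2-TZVP; the move, -1.6 kcal/mol. Over 633 steps of the class, computed alike, that change has a median of -1.5 kcal/mol; its middle eight tenths run from -2.0 kcal/mol to -0.9 kcal/mol: this step lies inside that span. For a next step of this class computed alike: add the class's median to the barrier at M06-2X/def2-TZVP and allow for 0.6 kcal/mol: so near the sum came to the barrier at ωB97M-V/def2-TZVP in eight of ten or more of these steps. This step's own sum, 19.4 kcal/mol, misses its barrier at ωB97M-V/def2-TZVP by 0.1 kcal/mol: within the allowance.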